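`Brc1ccc(/[N:3]=[CH:9]/[CH:8]=[CH:5]\[CH3:1])cc1>>Brc1ccc([NH:3]/[CH:9]=[CH:8]\[CH:5]=[CH2:1])cc1`

`Cc1ccc(/[N:3]=[CH:9]/[CH:8]=[CH:5]\[CH3:1])cc1>>Cc1ccc([NH:3]/[CH:9]=[CH:8]\[CH:5]=[CH2:1])cc1`

The two reactions shown share their class: either one, taken from left to right as drawn, is a [1,5] sigmatropic shift of hydrogen from a methyl group, cis to the imine carbon and facing the lone pair of nitrogen, to the nitrogen of a 1-azadiene, giving a dienamine.

Both reactions share one chain of named atoms, N3, C9, C8, C5 and C1, together with the hydrogen H1, and in each a single molecule stands on either side. On the left-hand side of the 4-bromophenyl member and of the 4-methylphenyl member stands an azadiene: N3 is an imine nitrogen doubly bonded to C9, C9 is joined to C8, a double bond links C8 to C5, and C5 carries C1, a methyl carbon that holds H1. On the right-hand side of each member stands a dienamine. The bond changes are the same for the two members. The H1-N3 bond forms and the H1-C1 bond breaks. C1-C5 rises to a double bond, and C8-C9 rises to a double bond. C5-C8 drops to a single bond, and C9-N3 drops to a single bond. The one group that is changed is the aryl group on N3: 4-bromophenyl in the 4-bromophenyl member, 4-methylphenyl in the 4-methylphenyl member. On each side this group sits directly on N3, an atom whose bonds change. Its bromine atom or methyl group stands further off, on the ring carbon para to the carbon bonded to N3.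

The reaction energies compared are electronic ones, for the gas phase; one definition serves both members: right-hand side less left-hand side, taken between the reactant and the product, each at its lowest located minimum; lower means further towards the negative; at 1.0 kcal/mol or less apart, two reaction energies are too close to call; the structures of reactants and products were optimised once, at B3LYP-D3(BJ)/def2-SVP, and both levels use them.

At B3LYP-D3(BJ)/def2-SVP the reaction energy of the 4-bromophenyl member is 0.5 kcal/mol and that of the 4-methylphenyl member -0.6 kcal/mol: the 4-methylphenyl member is lower in reaction energy by 1.1 kcal/mol.

The 4-bromophenyl member has a reaction energy of 2.6 kcal/mol at ωB97M-V/def2-TZVP, the 4-methylphenyl member one of 0.6 kcal/mol; the difference comes to 2.0 kcal/mol, and the lower value belongs to the 4-methylphenyl member.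

Subtracting the 4-bromophenyl member's reaction energy from the 4-methylphenyl member's gives the energy of a formal exchange: the 4-methylphenyl member's reaction forwards, the 4-bromophenyl member's backwards.

The shifts from B3LYP-D3(BJ)/def2-SVP to ωB97M-V/def2-TZVP are +2.1 kcal/mol (the 4-bromophenyl member) and +1.2 kcal/mol (the 4-methylphenyl member): the difference goes from -1.1 kcal/mol to -2.0 kcal/mol, a change of 0.9 kcal/mol.

Within the class (163 counted pairs from 135 reactions), the median shift of a reaction energy is 0.9 kcal/mol in size, the median change of a difference 0.7 kcal/mol; eight in ten differences change by 1.6 kcal/mol or less; a lower member is named at B3LYP-D3(BJ)/def2-SVP in 108 pairs; at ωB97M-V/def2-TZVP that member stays lower in 87, gives way in 3, and the call is too close in 18; this pair is one of the pairs counted for the class.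

Given a further pair from this class, take the difference at ωB97M-V/def2-TZVP to be its value at B3LYP-D3(BJ)/def2-SVP: within 1.6 kcal/mol of that value eight times out of ten; in 87 of the 108 ranked pairs the lower member stays the same; one reaction energy alone shifts by 0.9 kcal/mol in the median, more than the 0.7 kcal/mol of a difference but short of double; the counts compare one setting with the other and give no verdict on either level.

Held against that rule, this pair's difference changes by 0.9 kcal/mol, within the rule's 1.6 kcal/mol; the ranking is the same both times: the 4-methylphenyl member lies lower at B3LYP-D3(BJ)/def2-SVP and at ωB97M-V/def2-TZVP.

How often such an estimate holds was counted on some computed cases of the class; for further cases it may hold less often.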